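Student: How high is the barrier for this hydrogen shift, and where does its transition state sit between the two sides?

The problem as set: take `O[CH2:8][C:3]#[C:2][C:4]#[N:5]>>O[CH:8]=[C:3]=[C:2]=[C:4]=[NH:5]`, in which a hydrogen leaves the carbon that bears the hydroxyl group and is bonded to the nitrogen in the product. Give the barrier above the reactant and say what position the transition state has. The energies at B97-D3/def2-mSVP are electronic energies in the gas phase, each side as the set optimised it: the energies and the saddle point come from the data set of Grambow, Pattanaik and Green, which checked that the motion of the imaginary mode fits the bonds that change and reports no path followed down from the saddle point. Ours, at B3LYP-D3(BJ)/def2-SVP on the set's geometries, are the bond orders (Wiberg, IAO basis), the IAO charges and any energy named at that level.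

Begin with the drawn structures. In the reactant H8 sits on C8, and C8 is joined through C3, C2 and C4 to the nitrile nitrogen N5. In the product C8-H8 is lost and N5-H8 is a new bond, so one bond breaks and one forms. The chain between them is drawn with cumulated double bonds in the product. At the saddle point the reacting atoms form a ring of six atoms.

How costly should this be? The forecaster reasoned that the chain is a nearly straight rod that keeps C8 and N5 apart. It expected that the chain would have to bend strongly before the new bond to nitrogen could repay anything. The forecaster thought that the hydroxyl group and the cyano terminus would help somewhat, but it judged that neither could make up for the bending. It also expected a product somewhat less stable than the reactant, so the carbon-hydrogen bond should be well stretched and the nitrogen-hydrogen contact fairly short.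

Now the energies. The calculation gives a barrier above the reactant that comes to 84.2 kcal/mol. On that height: the blind forecast of 62.0 kcal/mol for the barrier lies 22.2 kcal/mol under the calculated value. For the balance between the two sides it finds a reaction energy of 17.5 kcal/mol. The way back has a reverse barrier of 66.7 kcal/mol above the product.

Next the two bonds to H8. The optimised saddle point shows 1.34 Å for N5-H8 and 1.70 Å for C8-H8 at the transition state. The forecast of 1.28 Å for N5-H8 is 0.06 Å shorter than the calculated value and counts as a hit. For the breaking bond, the forecast of 1.40 Å for C8-H8 is 0.30 Å shorter than the calculated value. As shares of change, N5-H8 has made 52% of its change in bond order, and C8-H8 has made 66% of its change in bond order.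

Answer: a barrier of 84.2 kcal/mol above the reactant at B97-D3/def2-mSVP; a central transition state. A second calculation, at the more reliable ωB97M-V/def2-TZVP//B3LYP-D3(BJ)/def2-SVP, gives this step a forward barrier of 91.8 kcal/mol and a reaction energy of +27.0 kcal/mol.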